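`CC(=O)[C:6]#[N+:4][O-:7].C1[CH:8]=[CH:2]1`

Two bonds have to be made: C6-C8 forms and O7-C2 forms. I write the step down and keep it in view: `CC(=O)[C:6]#[N+:4][O-:7].C1[CH:8]=[CH:2]1>>CC(=O)[C:6]1=[N:4][O:7][C@@H:2]2C[C@H:8]12`.

I read the partners. One is `CC(=O)[C:6]#[N+:4][O-:7]`. Here C6 carries the acetyl group and is drawn with a triple bond to N4. N4 bears the formal positive charge, O7 the formal negative one. The other partner is `C1[CH:8]=[CH:2]1`, a ring of three carbons with a double bond between C8 and C2.

Now the bookkeeping. C6 takes C8. O7 takes C2. C6-N4 drops to a double bond. C8-C2 drops to a single bond. The product is `CC(=O)[C:6]1=[N:4][O:7][C@@H:2]2C[C@H:8]12`. In it the carbon ring of three is kept and shares the C8-C2 edge with the new ring.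

At the saddle point the reacting atoms form a ring of five atoms: C6, N4, O7, C2, C8. I commit to that picture and move on.

The saddle point and the minima on both sides were optimised at B3LYP-D3(BJ)/def2-SVP. Every other level is a single point on those structures. That leaves me with questions. How high is the barrier at the geometry's own level? What does each other level do to it? What part does the dispersion term play?

I fix the convention before any energy: barriers are counted from the separated molecules; unless something else is named they are given in electronic energy, in the gas phase, at B3LYP-D3(BJ)/def2-SVP.

Shifts come ahead of absolute values. I start with the dispersion term. At B3LYP-D3(BJ)/def2-SVP, in electronic energy, the D3(BJ) dispersion term lowers the barrier, counted from the separated molecules, by 5.4 kcal/mol.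

Two levels remain. Going from B3LYP-D3(BJ)/def2-SVP to ωB97M-V/def2-TZVP//B3LYP-D3(BJ)/def2-SVP, in electronic energy in the gas phase, raises the barrier, counted from the separated molecules, by 4.2 kcal/mol. Next, going from B3LYP-D3(BJ)/def2-SVP to ωB97X-D/def2-TZVP//B3LYP-D3(BJ)/def2-SVP, in electronic energy in the gas phase, raises the barrier, counted from the separated molecules, by 5.8 kcal/mol.

Now the barriers themselves, in the same order of levels. For the geometry's own level the calculation gives a 2.8 kcal/mol barrier in electronic energy above the separated molecules at B3LYP-D3(BJ)/def2-SVP in the gas phase. With the dispersion term left out I get an 8.2 kcal/mol barrier in electronic energy above the separated molecules at B3LYP/def2-SVP//B3LYP-D3(BJ)/def2-SVP in the gas phase. The third entry is a 6.9 kcal/mol barrier in electronic energy above the separated molecules at ωB97M-V/def2-TZVP//B3LYP-D3(BJ)/def2-SVP in the gas phase. The fourth is an 8.5 kcal/mol barrier in electronic energy above the separated molecules at ωB97X-D/def2-TZVP//B3LYP-D3(BJ)/def2-SVP in the gas phase.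

What is left is the reaction energy, again level by level. The optimised structures yield a reaction energy in electronic energy between the separate, relaxed molecules of the two sides at B3LYP-D3(BJ)/def2-SVP in the gas phase that comes to -72.7 kcal/mol. Next stands a reaction energy in electronic energy between the separate, relaxed molecules of the two sides at B3LYP/def2-SVP//B3LYP-D3(BJ)/def2-SVP in the gas phase that comes to -67.4 kcal/mol. Then comes a reaction energy in electronic energy between the separate, relaxed molecules of the two sides at ωB97M-V/def2-TZVP//B3LYP-D3(BJ)/def2-SVP in the gas phase that comes to -79.6 kcal/mol. I close the list with a reaction energy in electronic energy between the separate, relaxed molecules of the two sides at ωB97X-D/def2-TZVP//B3LYP-D3(BJ)/def2-SVP in the gas phase that comes to -75.4 kcal/mol.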